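Note to self, one change only. In `C/[N+:4]([O-:5])=[N:1]/c1ccccc1` the atom N1 carries a phenyl group, and in `C/[N:1]=[N+:4](/C)[O-:5]` it carries a methyl group. Everything else is shared: N4 bears a methyl group and O5 in both, and the partner is ethylene, `[CH2:2]=[CH2:3]`, with C2 and C3 as its two carbons. The varied group stands on a reacting atom: N1-C2 forms and O5-C3 forms. N1-N4 drops to a single bond and C2-C3 drops to a single bond. The five-membered rings as drawn are `CN1OCCN1c1ccccc1` for the phenyl member and `CN1CCON1C` for the methyl member.

The forecaster reasoned that the phenyl group would be conjugated with the nitrogen-nitrogen double bond and would stabilise the reactant. It expected part of that stabilisation to be lost when N1 had to bend toward C2 at the transition state. The forecaster thought the phenyl group would also draw electron density from N1 and leave that end a poorer nucleophile toward ethylene. The methyl group was expected to give only a mild inductive push. The forecaster concluded that the methyl member would have the lower barrier, and it guessed a size for the gap.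

The level is ωB97M-V/def2-TZVP//B3LYP-D3(BJ)/def2-SVP in the gas phase and the energies are given in electronic energy, unless something else is named; a barrier is counted from the separated molecules. As to the order of the two members, the blind forecast that the methyl member would have the lower barrier does not hold: the barrier in electronic energy above the separated molecules at ωB97M-V/def2-TZVP//B3LYP-D3(BJ)/def2-SVP in the gas phase for the phenyl member, 24.4 kcal/mol, is lower than that for the methyl member, 27.3 kcal/mol. The blind forecast of 2.0 kcal/mol for the gap by which the methyl member would lie below the other, both barriers taken in electronic energy above the separated molecules at ωB97M-V/def2-TZVP//B3LYP-D3(BJ)/def2-SVP in the gas phase, came out 4.9 kcal/mol too large. Put as the effect of the one change, the barrier in electronic energy above the separated molecules at ωB97M-V/def2-TZVP//B3LYP-D3(BJ)/def2-SVP in the gas phase of the phenyl member lies 2.9 kcal/mol below that of the methyl member.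

Now each transition state, starting at N1, the atom that carries the change. Bond orders are Wiberg bond orders in the IAO basis, at B3LYP-D3(BJ)/def2-SVP. Take N1-C2 with its partner bond O5-C3 in the phenyl member: O5-C3 and N1-C2 are about equally far along at the transition state of the phenyl member. Turning to the methyl group on N1, at the transition state of the methyl member, N1-C2 and O5-C3 are about equally far along. Side by side, the two members are about the same in the mean share of their change in bond order that the two forming bonds have made, the share of its change in bond order that N1-C2 has made, the share of its change in bond order that O5-C3 has made and the synchronicity, all at the transition state. On the position along the path, the transition state is central in both members.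

Then the end of the step, with both rings closed: the reaction energy in electronic energy between the separate, relaxed molecules of the two sides at ωB97M-V/def2-TZVP//B3LYP-D3(BJ)/def2-SVP in the gas phase for the phenyl member, -20.4 kcal/mol, is lower than that for the methyl member, -16.8 kcal/mol. For a second look at the two barriers, the barrier in electronic energy above the separated molecules at B3LYP-D3(BJ)/def2-SVP in the gas phase for the phenyl member, 20.6 kcal/mol, is lower than that for the methyl member, 22.4 kcal/mol.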